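`COc1ccc(/[CH:4]=[CH:6]\[CH2:7][O:9][C:2](C(F)(F)F)=[NH:5])cc1`

We begin with the ring of six atoms in which the bonds change, and we walk around it on the board: C4, C6, C7, O9, C2, N5, and back to C4. Here is the reaction as drawn: `COc1ccc(/[CH:4]=[CH:6]\[CH2:7][O:9][C:2](C(F)(F)F)=[NH:5])cc1>>COc1ccc([C@@H:4]([CH:6]=[CH2:7])[NH:5][C:2](C(F)(F)F)=[O:9])cc1`. As drawn, from left to right, this step is a [3,3]-sigmatropic rearrangement of an allylic imidate to an amide (the Overman type).

Let us read the left side slowly. C4 carries the benzene ring with the methoxy group and is double-bonded to C6. C6 is joined to C7, a methylene carbon, and C7 is joined to O9. O9 is joined to C2, which carries the trifluoromethyl group and is double-bonded to N5, and N5 carries one hydrogen. So N5 and C4 stand at the two ends of a chain of six atoms.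

Now the right side. N5-C4 is the new bond and O9-C7 is lost. C2-O9 rises to a double bond, N5-C2 drops to a single bond, C6-C4 drops to a single bond, and C7-C6 rises to a double bond. C7 is now the methylene end of a vinyl group on C4, and C2 has become the carbon of an amide group, with N5 keeping its hydrogen and the trifluoromethyl group still on C2.

We have two things to settle along the path: where the saddle point lies, and how the making of N5-C4 and the breaking of O9-C7 are timed against each other. For the energies along the way, barriers are counted from the minimum at the reactant end of the path; unless something else is named they are given in electronic energy, in the gas phase, at B3LYP-D3(BJ)/def2-SVP. For the bonds, the bond orders are of Wiberg's kind, in the IAO basis.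

We put our marker on N5-C4 and on O9-C7. 4% into the stretch of the path in which the bonds change, the electronic energy at B3LYP-D3(BJ)/def2-SVP in the gas phase stands at 18.3 kcal/mol above the minimum at the reactant end of the path; N5-C4 is 2.58 Å long (bond order 0.03), O9-C7 is 1.53 Å long (0.81).

Where does the transition state lie? The transition state comes at 43% of the stretch of the path in which the bonds change. The climb to it comes out as a 30.5 kcal/mol barrier in electronic energy above the minimum at the reactant end of the path at B3LYP-D3(BJ)/def2-SVP in the gas phase. Beside it we set a 35.6 kcal/mol barrier in electronic energy above the minimum at the reactant end of the path at ωB97M-V/def2-TZVP//B3LYP-D3(BJ)/def2-SVP in the gas phase. How far have the bond changes come at that saddle point? Judged by how far the bond changes have come at the transition state, 45% on average (under 40% early, over 60% late), the transition state is central; the per cent of the stretch says where it lies on the way, which is another measure. Which of our two bonds has come further there, N5-C4 or O9-C7? O9-C7 is further along than N5-C4 at the transition state.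

And do N5-C4 and O9-C7 change together or one after the other? Along the path N5-C4 lags behind O9-C7. At what place on the stretch does each of them reach its midpoint? O9-C7 is half changed at 34% of the stretch of the path in which the bonds change, and N5-C4 is half changed at 62% of that stretch. The path has a single stage.

We turn once again to N5 and C4, and to O9 and C7. 74% into the stretch of the path in which the bonds change, the electronic energy at B3LYP-D3(BJ)/def2-SVP in the gas phase stands at 22.4 kcal/mol above the minimum at the reactant end of the path; N5-C4 is 1.91 Å long (bond order 0.63), O9-C7 is 2.32 Å long (0.09). At 74% of that stretch the path is not yet at its end: the energy there lies 37.1 kcal/mol above the minimum at the product end of the path. The step as a whole comes out with a -14.7 kcal/mol reaction energy in electronic energy between the minima at the two ends of the path at B3LYP-D3(BJ)/def2-SVP in the gas phase.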